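How high is the barrier of this step, and how does that number shift with the level of theory and the medium?

On the left of `CC[C:4]([CH:8]=[CH2:9])=[CH2:3].C[C:2](C)=[CH:5][N+](=O)[O-]>>CC[C:4]1=[CH:8][CH2:9][C:2](C)(C)[C@@H:5]([N+](=O)[O-])[CH2:3]1`, C4 carries an ethyl group and is bonded to the methylene end C3 and to C8, whose double bond ends in the methylene C9. In the second molecule, C2 carries two methyl groups, C5 carries the nitro group, and these two carbons share a double bond. C9-C2 and C3-C5 form as new bonds; C8-C4 rises to a double bond, and C9-C8, C4-C3 and C2-C5 drop to single bonds.

As drawn, from left to right, this step is a Diels-Alder reaction.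

The forecaster expected the nitro group on C5 to draw electron density from the alkene and the ethyl group on C4 to donate weakly, which should favour the reaction. It reasoned that the two methyl groups on C2 should make the closure of C9-C2 costly, since C2 would become quaternary. It concluded that the barrier should stand above that of a simple nitroalkene with an unsubstituted diene. The forecaster reasoned that turning two pi bonds into two sigma bonds should release much energy, and that the gem-dimethyl carbon beside the nitro-bearing carbon should give part of it back.

Energies are given in electronic energy at ωB97M-V/def2-TZVP//B3LYP-D3(BJ)/def2-SVP in the gas phase and a barrier is counted from the separated molecules, unless something else is named. For this saddle point the calculation gives a barrier of 21.1 kcal/mol in electronic energy above the separated molecules at ωB97M-V/def2-TZVP//B3LYP-D3(BJ)/def2-SVP in the gas phase. The blind forecast of 23.0 kcal/mol for the barrier in electronic energy above the separated molecules at ωB97M-V/def2-TZVP//B3LYP-D3(BJ)/def2-SVP in the gas phase was 1.9 kcal/mol too high, which counts as a hit.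

The next question is the level of theory. Set side by side, the barrier in electronic energy above the separated molecules in the gas phase, always with the saddle point and the minima on both sides as optimised at B3LYP-D3(BJ)/def2-SVP, comes to 14.3 kcal/mol at B3LYP-D3(BJ)/def2-SVP, 18.1 kcal/mol at M06-2X/6-311+G(d,p), 16.0 kcal/mol at PBE0-D3(BJ)/def2-TZVP, 18.5 kcal/mol at ωB97X-D/def2-SVP and 21.1 kcal/mol at ωB97M-V/def2-TZVP. Three shifts belong to these levels. With B3LYP-D3(BJ)/def2-SVP as the reference, M06-2X/6-311+G(d,p)//B3LYP-D3(BJ)/def2-SVP gives a barrier, counted from the separated molecules, that is 3.8 kcal/mol higher, in electronic energy in the gas phase. Next, with B3LYP-D3(BJ)/def2-SVP as the reference, PBE0-D3(BJ)/def2-TZVP//B3LYP-D3(BJ)/def2-SVP gives a barrier, counted from the separated molecules, that is 1.7 kcal/mol higher, in electronic energy in the gas phase. Then, with B3LYP-D3(BJ)/def2-SVP as the reference, ωB97X-D/def2-SVP//B3LYP-D3(BJ)/def2-SVP gives a barrier, counted from the separated molecules, that is 4.2 kcal/mol higher, in electronic energy in the gas phase.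

The medium comes last, with four continuum settings. The barrier, counted from the separated molecules, moves by 0.7 kcal/mol on the way from the gas phase into a conductor-like polarizable continuum model of toluene, at B3LYP-D3(BJ)/def2-SVP, in electronic energy: the two values count as about the same. In a second setting, the barrier, counted from the separated molecules, rises by 1.3 kcal/mol on the way from the gas phase into the SMD (solvation model based on density) continuum model of toluene, at B3LYP-D3(BJ)/def2-SVP, in electronic energy. In a third, the barrier, counted from the separated molecules, rises by 1.1 kcal/mol on the way from the gas phase into a conductor-like polarizable continuum model of acetonitrile, at B3LYP-D3(BJ)/def2-SVP, in electronic energy. In the fourth, the barrier, counted from the separated molecules, rises by 1.3 kcal/mol on the way from the gas phase into the SMD (solvation model based on density) continuum model of acetonitrile, at B3LYP-D3(BJ)/def2-SVP, in electronic energy.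

The step leads to `CCC1=CCC(C)(C)[C@@H]([N+](=O)[O-])C1`, whose ring has six atoms. The calculation finds a reaction energy of -45.3 kcal/mol in electronic energy between the minima at the two ends of the path at ωB97M-V/def2-TZVP//B3LYP-D3(BJ)/def2-SVP in the gas phase. The geometry's own level yields a reaction energy of -42.0 kcal/mol in electronic energy between the minima at the two ends of the path at B3LYP-D3(BJ)/def2-SVP in the gas phase. A third figure is a reaction energy of -49.1 kcal/mol in electronic energy between the separate, relaxed molecules of the two sides at ωB97M-V/def2-TZVP//B3LYP-D3(BJ)/def2-SVP in the gas phase. The blind forecast of -34.0 kcal/mol for the reaction energy in electronic energy between the separate, relaxed molecules of the two sides at ωB97M-V/def2-TZVP//B3LYP-D3(BJ)/def2-SVP in the gas phase was 15.1 kcal/mol too high.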